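The groups on and next to the reacting atoms can be read straight off the drawing: `C/[C:9](=[CH:6]/[C:2](c1ccccn1)=[O:8])[O:4][SiH:5](C)C>>C[C:9](/[CH:6]=[C:2](/c1ccccn1)[O:8][SiH:5](C)C)=[O:4]`. The step drawn here, read from left to right, is a 1,5-shift of a silyl group between the two oxygens of a silyl enol ether of a 1,3-dicarbonyl compound. On the left, C9 carries a methyl group and O4, and a double bond joins it to C6. C6 bears one hydrogen and links C9 to C2. C2 is a ketone carbon: it holds O8 as its carbonyl oxygen and carries a pyridine ring, attached through the ring carbon next to the ring nitrogen. The pyridine ring takes part in none of the bond changes. O4 links C9 to Si5, and Si5 carries one hydrogen and two methyl groups, all of which stay on it. The chain O4, C9, C6, C2, O8 has three carbons between its two oxygens, with silicon on the O4 end and nothing on the O8 end. Neither molecule carries a formal charge. Going from left to right, the O8-Si5 bond forms and the O4-Si5 bond breaks. In the same step, C2-C6 rises to a double bond and C9-O4 rises to a double bond, while O8-C2 drops to a single bond and C6-C9 drops to a single bond. In the product, `C[C:9](=[O:4])/[CH:6]=[C:2](\[O:8][SiH:5](C)C)c1ccccn1`, O4 is the carbonyl oxygen on C9, beside the methyl group, and O8 carries Si5. C2 now bears O8, the pyridine ring and a double bond to C6. Gas phase, electronic energies, barriers from the reactant at its lowest located minimum; the geometries come from B3LYP-D3(BJ)/def2-SVP. The barrier of this step: 7.9 kcal/mol at M06-2X/def2-TZVP; 6.5 kcal/mol at ωB97M-V/def2-TZVP; the move, -1.4 kcal/mol. In its class, 49 steps computed alike, the same change comes to -1.4 kcal/mol in the median and to between -1.9 kcal/mol and -0.8 kcal/mol in eight of ten: this step lies inside that span. For a next step of this class computed alike: add the class's median to the barrier at M06-2X/def2-TZVP and allow for 0.6 kcal/mol: so near the sum came to the barrier at ωB97M-V/def2-TZVP in eight of ten or more of these steps. Held against this step: the sum, 6.5 kcal/mol, lies 0.0 kcal/mol from the barrier at ωB97M-V/def2-TZVP, 6.5 kcal/mol: inside the allowance.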